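For the step `CCC[C:2](=[CH2:8])[CH2:4][B-:6](F)(F)[N+:1](C)=[CH2:5]>>CCC[C:2]([CH2:8][CH2:5][N:1](C)[B:6](F)F)=[CH2:4]`, which bonds change, what does the transition state look like, and how high is the barrier?

C8-C5 forms and C4-B6 breaks. The step drawn here, read from left to right, is a transfer of the allyl group from boron to the imine carbon within the adduct of an allylborane with an imine, over a ring of six, giving an aminoborane. The drawn structures also demand three changes in the same step: C8-C2 drops to a single bond, C2-C4 rises to a double bond, and N1-C5 drops to a single bond. B6 is drawn with a formal negative charge and N1 with a formal positive charge in the reactant, and both atoms are neutral in the product. B6 keeps its two fluorines, N1 keeps its methyl group, and C2 keeps its propyl group. C8 and C5 are both methylene ends, so the new bond joins two carbons that each carry two hydrogens.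

This leaves three questions on the geometry and the electrons. How long are the two reacting bonds at the saddle point, how far has each come, and does charge collect on C5?

The atoms C8, C2, C4, B6, N1 and C5 form a ring of six atoms at the transition state, in a boat shape. The optimised structure has 2.10 Å for C8-C5 and 1.86 Å for C4-B6 at the transition state. The reference points are C4-B6 measuring 1.63 Å at the reactant end of the path and C8-C5 measuring 1.54 Å at the product end of the path.

How far has each bond travelled? The charges are IAO charges and the bond orders are of Wiberg's kind, in the IAO basis, at B3LYP-D3(BJ)/def2-SVP. C8-C5 has made 46% of its change in bond order at the transition state, and C4-B6 has made 34% of its change in bond order. The saddle point has a bond order of 0.45 for C8-C5 and a bond order of 0.57 for C4-B6. Within the allyl group it has a bond order of 1.31 for C2-C4 and a bond order of 1.42 for C8-C2. On the nitrogen side it has a bond order of 1.39 for N1-C5 and a bond order of 0.88 for B6-N1.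

Where between reactant and product does this structure lie? On average the two forming and breaking bonds stand at 40% of their change in bond order, and the saddle point is early. Along the path the bonds change in one stage.

What of the charge on the two carbons of the new bond? In the calculation, C5 carries a charge of -0.05 e on C5 at the reactant end of the path and a charge of -0.10 e on C5 at the transition state. C8 carries a charge of -0.34 e on C8 at the reactant end of the path and a charge of -0.33 e on C8 at the transition state.

How high is the climb, and where does the step end? The setting, unless another is named: free energy (low modes after Grimme, 1 atm), PBE0-D3(BJ)/def2-TZVP//B3LYP-D3(BJ)/def2-SVP, the gas phase, with a barrier measured from the reactant at its lowest located minimum. The calculation gives a barrier of 11.5 kcal/mol at PBE0-D3(BJ)/def2-TZVP//B3LYP-D3(BJ)/def2-SVP in the gas phase, in free energy (low modes after Grimme, 1 atm), above the reactant at its lowest located minimum. The end point of the step is a reaction energy of -23.5 kcal/mol at PBE0-D3(BJ)/def2-TZVP//B3LYP-D3(BJ)/def2-SVP in the gas phase, in free energy (low modes after Grimme, 1 atm), between the reactant and the product, each at its lowest located minimum.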